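The forecaster thought of the pyridone as a shuttle between the two charged ends of the substrate in `[nH]1cc([C@:4](OCC(F)(F)F)([NH2+:2]CCC)[O-:10])c(n1)OCc1ccccc1.[c:7]1([nH:3]cccc1)=[O:6]>>CCC[NH:2][C@:4](OCC(F)(F)F)([OH:10])c1c(n[nH]c1)OCc1ccccc1.c1ccc[n:3][c:7]1[OH:6]`. As drawn, the step is a proton relay by way of 2-pyridone which converts a zwitterionic tetrahedral adduct into the neutral one. As drawn, the substrate bears a formal positive charge on N2 and a formal negative charge on O10, and both atoms are bonded to C4. C4 also carries the trifluoroethoxy group and a pyrazole ring, and that ring bears a benzyloxy group. The pyridone is a six-membered ring. In it, H3 is bonded to N3 and O6 is double-bonded to C7. Two bonds form, O10-H3 and H2-O6, and two break, N2-H2 and N3-H3. The products carry no formal charges.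

The forecaster reasoned that separated charges on atoms bonded to the same carbon were very unfavourable. Neutralising them should release a great deal of energy, even after paying for the less favourable tautomer on the pyridone side. The forecaster inferred that this release should depress the barrier. The forecaster argued that the base at O10 was strong despite slight softening by the trifluoroethoxy group and the pyrazole ring. The forecaster thought that the ammonium at N2 was made more acidic by the electronegative substituents on C4. The forecaster expected the pull of the alkoxide at O10 to be the stronger force at the transition state, with H3 close to O10. That pull should leave the pyridone transiently anion-like. An anion-like pyridone should have a more basic O6, and that O6 should draw H2 off N2. The forecaster judged that N2-H2 should be stretched beyond its normal length at the saddle point. It reasoned that the transfer of H2 was what the saddle point mainly reflected.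

OrbMol v2 (a neural network potential) provided both geometries and energies. Energies are gas-phase electronic energy, measured from the reactant-side minimum, unless noted; in that minimum the molecules lie together as a single complex. The computation gives a 6.2 kcal/mol barrier. The blind forecast of 3.0 kcal/mol for the barrier turned out 3.2 kcal/mol too low. For the step as a whole the computed energies show a reaction energy that comes to -2.9 kcal/mol between the minima at either end, the products lying together as one complex. One starting conformer lies behind the barrier.

Next come the changing bonds, and the Wiberg bond orders stem from GFN2-xTB. In the reactant the pyridone has an N3-H3 distance of 1.04 Å at the path's reactant end. At the transition state the computed structure has N3-H3 at 1.29 Å at the saddle, beside a bond order of 0.42 for N3-H3. On the side of O10, the same structure has O10-H3 measuring 1.19 Å at the saddle. The guess of 1.15 Å for O10-H3 ended up 0.04 Å too short. The bond between these two atoms shows a bond order of 0.45 for O10-H3, and the product has O10-H3 of length 0.99 Å at the path's product end. The carbon-oxygen bonds at these oxygens appear in the saddle point structure with a bond order of 1.13 for O10-C4 at the saddle and a bond order of 1.34 for O6-C7. On the side of O6, the computed structure has H2-O6 at 1.30 Å at the transition state and a bond order of 0.34 for H2-O6, and the product has H2-O6 measuring 0.99 Å at the path's product end. H2-O6 in the transition state, 1.30 Å, is longer than O10-H3, 1.19 Å. The remaining bond, N2-H2, enters with an N2-H2 separation of 1.05 Å at the reactant end of the path. The saddle point gives it a bond order of 0.54 for N2-H2 at the saddle point. N2-H2 at the transition state, 1.20 Å, is shorter than N3-H3, 1.29 Å. The blind guess of 1.20 Å for N2-H2 in the transition state was right to the printed digit. The potential imitates ωB97M-V/def2-TZVPD. A shift fitted to DFT on related steps lowered the energy of the saddle point by three tenths of a kcal/mol.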